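A: Start at the reactant end, with every bond as drawn. The molecule is `CO[C@@H:1]([CH:7]=[CH2:6])[O:4][C:2](N(C)C)=[CH2:5]`. C1 carries a methoxy group, the vinyl group made of C7 and C6, and the oxygen O4. O4 is bonded to C2, which carries the dimethylamino group and the terminal methylene C5.

B: And the product?

A: `CO/[CH:1]=[CH:7]/[CH2:6][CH2:5][C:2](N(C)C)=[O:4]`. Read the two side by side. C5-C6 forms. O4-C1 breaks. C2-O4 rises to a double bond, and so does C1-C7. C5-C2 drops to a single bond, and so does C7-C6.

B: Six bonds, six atoms. Do they close a ring at the saddle point?

A: Yes, the reacting atoms C1, O4, C2, C5, C6 and C7 form a ring of six atoms at the transition state, and its shape is a chair.

B: Then my questions. Where on the path does the transition state lie? Does the carbon-oxygen bond open while the carbon-carbon bond closes, or is there a sequence? And how high is the barrier?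

A: Two conventions, so that the numbers can be read. For everything that is said on bonds, the bond orders are of Wiberg's kind, in the IAO basis. For the energies, the level is B3LYP-D3(BJ)/def2-SVP in the gas phase and the energies are given in electronic energy, unless something else is named; a barrier is counted from the minimum at the reactant end of the path.

B: Fine. Take me to a point on the way to the top. I want to look at both ends of the ring there: the gap between the two methylene carbons, and the link from C1 to O4.

A: Here is such a point: 27% into the stretch of the path in which the bonds change, the electronic energy at B3LYP-D3(BJ)/def2-SVP in the gas phase stands at 13.3 kcal/mol above the minimum at the reactant end of the path; C5-C6 is 2.67 Å long (bond order 0.12), O4-C1 is 1.74 Å long (0.59).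

B: Next, the top itself. Where is it?

A: In the calculation, the transition state lies at 40% of the stretch of the path in which the bonds change.

B: And its height?

A: Along the path itself the calculation finds a 15.4 kcal/mol barrier in electronic energy above the minimum at the reactant end of the path at B3LYP-D3(BJ)/def2-SVP in the gas phase. Single-point energies on the same geometries yield a 20.8 kcal/mol barrier in electronic energy above the minimum at the reactant end of the path at ωB97M-V/def2-TZVP//B3LYP-D3(BJ)/def2-SVP in the gas phase.

B: Now the sequence. Which of the two bonds is it that moves on while the other waits?

A: As for the order, along the path C5-C6 lags behind O4-C1.

B: Can that be pinned to places on the path?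

A: It can, bond by bond. For the breaking bond, O4-C1 reaches half of its change at 36% of the stretch of the path in which the bonds change. For the forming bond, C5-C6 reaches half of its change at 60% of that stretch.

B: Is there any stop in between, an intermediate?

A: The computed profile settles that: the path has a single stage.

B: Then go to the product end. What do the new carbon-carbon link and the old carbon-oxygen contact look like there, and where does the energy stand?

A: Close to the end of the stretch the molecule looks like this: 98% into the stretch of the path in which the bonds change, the electronic energy at B3LYP-D3(BJ)/def2-SVP in the gas phase stands at 18.3 kcal/mol below the minimum at the reactant end of the path; C5-C6 is 1.69 Å long (bond order 0.91), O4-C1 is 2.40 Å long (0.03).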